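`COC(OC)[CH2:7][CH2:9][S@:6](C)=[O:1]`

A: C9 is a methylene carbon bonded to sulfur S6, and S6 carries a methyl group and the oxygen O1. Next to C9 stands C7, with H7 on it and a carbon that bears two methoxy groups.

B: And what changes on these atoms?

A: The step as drawn is `COC(OC)[CH2:7][CH2:9][S@:6](C)=[O:1]>>COC(OC)[CH:7]=[CH2:9].C[S:6][OH:1]`. As drawn, from left to right, this step is a sulfoxide syn elimination. H7-O1 forms, while H7-C7 and C9-S6 break, C7-C9 rises to a double bond, and S6-O1 drops to a single bond.

B: What height would one expect from the structures alone?

A: The forecaster reasoned that the barrier would be set mainly by the partial breaking of C9-S6. The forecaster thought that the carbon with the two methoxy groups would offer no conjugation to the new double bond. The forecaster argued that the weak pull of the two oxygens would help the hydrogen transfer and hinder positive character at C7 about equally. The forecaster concluded that the barrier should lie near that of a plain alkyl sulfoxide.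

B: And the energy balance?

A: The forecaster reasoned that the step would trade C9-S6 and H7-C7 for the pi bond of C7-C9 and H7-O1. The forecaster concluded that this exchange would be uphill in electronic energy.

B: How high is the saddle point, then?

A: Unless something else is named, an energy here is an electronic energy at ωB97M-V/def2-TZVP on geometries from B3LYP-D3(BJ)/def2-SVP in the gas phase, and a barrier is counted from the reactant at its lowest located minimum. For this saddle point the calculation finds a 34.5 kcal/mol barrier in electronic energy above the reactant at its lowest located minimum at ωB97M-V/def2-TZVP//B3LYP-D3(BJ)/def2-SVP in the gas phase. The blind forecast of 31.0 kcal/mol for the barrier in electronic energy above the reactant at its lowest located minimum at ωB97M-V/def2-TZVP//B3LYP-D3(BJ)/def2-SVP in the gas phase was 3.5 kcal/mol too low.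

B: From where else can the count start?

A: The path starts at a minimum of its own. That start gives a 31.6 kcal/mol barrier in electronic energy above the minimum at the reactant end of the path at ωB97M-V/def2-TZVP//B3LYP-D3(BJ)/def2-SVP in the gas phase.

B: What do other levels make of the same geometries?

A: With the saddle point and the minima on both sides kept as optimised at B3LYP-D3(BJ)/def2-SVP, the barrier in electronic energy above the reactant at its lowest located minimum in the gas phase comes to 22.4 kcal/mol at B3LYP-D3(BJ)/def2-SVP, 24.5 kcal/mol at PBE0-D3(BJ)/def2-SVP, 29.6 kcal/mol at ωB97X-D/6-311+G(d,p), 34.7 kcal/mol at ωB97X-D/def2-TZVP and 34.5 kcal/mol at ωB97M-V/def2-TZVP.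

B: And each one against the level of the geometry?

A: Going from B3LYP-D3(BJ)/def2-SVP to PBE0-D3(BJ)/def2-SVP//B3LYP-D3(BJ)/def2-SVP, in electronic energy in the gas phase, raises the barrier, counted from the reactant at its lowest located minimum, by 2.1 kcal/mol. Then going from B3LYP-D3(BJ)/def2-SVP to ωB97X-D/6-311+G(d,p)//B3LYP-D3(BJ)/def2-SVP, in electronic energy in the gas phase, raises the barrier, counted from the reactant at its lowest located minimum, by 7.2 kcal/mol. Beside it, going from B3LYP-D3(BJ)/def2-SVP to ωB97X-D/def2-TZVP//B3LYP-D3(BJ)/def2-SVP, in electronic energy in the gas phase, raises the barrier, counted from the reactant at its lowest located minimum, by 12.3 kcal/mol.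

B: What does a continuum medium do to the count?

A: For the first solvent, going from the gas phase to a conductor-like polarizable continuum model of acetonitrile at B3LYP-D3(BJ)/def2-SVP, in electronic energy, raises the barrier, counted from the reactant at its lowest located minimum, by 2.9 kcal/mol. With its second model, going from the gas phase to the SMD (solvation model based on density) continuum model of acetonitrile at B3LYP-D3(BJ)/def2-SVP, in electronic energy, raises the barrier, counted from the reactant at its lowest located minimum, by 2.0 kcal/mol. For the other solvent, going from the gas phase to a conductor-like polarizable continuum model of toluene at B3LYP-D3(BJ)/def2-SVP, in electronic energy, raises the barrier, counted from the reactant at its lowest located minimum, by 1.6 kcal/mol. With its second model, going from the gas phase to the SMD (solvation model based on density) continuum model of toluene at B3LYP-D3(BJ)/def2-SVP, in electronic energy, moves the barrier, counted from the reactant at its lowest located minimum, by 0.8 kcal/mol, which counts as about the same.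

B: Where does the step lead?

A: The step carries a reaction energy in electronic energy between the minima at the two ends of the path at B3LYP-D3(BJ)/def2-SVP in the gas phase that comes to 2.9 kcal/mol. It also carries a reaction energy in electronic energy between the minima at the two ends of the path at ωB97M-V/def2-TZVP//B3LYP-D3(BJ)/def2-SVP in the gas phase that comes to 11.4 kcal/mol. The calculation gives a reaction energy in electronic energy between the separate, relaxed molecules of the two sides at ωB97M-V/def2-TZVP//B3LYP-D3(BJ)/def2-SVP in the gas phase that comes to 20.6 kcal/mol. The blind forecast of 14.0 kcal/mol for the reaction energy in electronic energy between the separate, relaxed molecules of the two sides at ωB97M-V/def2-TZVP//B3LYP-D3(BJ)/def2-SVP in the gas phase was 6.6 kcal/mol too low.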